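Let us put the step on the board: `C1CC([C@@](C1)(C)c1c(c(OC[CH:4]=[CH2:2])[c:9]c(C)c1)O)(C)C>>C1Oc2[c:9](c(C)cc([C@]3(C)C(C)(CCC3)C)c2O)[CH2:2][CH:4]1`. Start with the neighbours of C9. C9 carries no hydrogen, and it sits in the ring between the carbon with the methyl group and the carbon with the allyloxy oxygen. C2 is the terminal methylene of the allyl group. C4 is the inner alkene carbon, joined to the methylene on that oxygen. Across the arrow C2-C9 forms and C2-C4 becomes a single bond. The radical centre sits on C4 in the product. The drawing shows a closure of a six-membered ring by an aryl radical onto an allyl group.

What would one say from the structures alone? The forecaster reasoned that an aryl radical at C9 would be very reactive and that trading a pi bond for a strong carbon-carbon bond should be strongly exothermic. The forecaster expected an early transition state with a long forming bond, slightly tightened by the ring constraint. The forecaster argued that the short tether should add a penalty to the electronic barrier. It reasoned that freezing two rotations should add an entropy cost to the free energy barrier.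

Now the geometry, beginning with the alkene: the calculation returns C2-C4 measuring 1.32 Å at the path's start. Beside it we write a C2-C9 distance of 2.32 Å in the transition state and a C2-C4 distance of 1.34 Å at the transition state. The forecast of 2.27 Å for C2-C9 lay 0.05 Å too short. For the closed ring we write a C2-C9 distance of 1.51 Å at the product end of the path and a C2-C4 distance of 1.48 Å at the path's end.

Now the energies: the measure is gas-phase free energy (Grimme's treatment of low modes, at 298 K and 1 atm), from the path's first minimum. The neural network potential OrbMol v2 provided the geometries and energies. How high is the climb? The computation yields a barrier of 8.2 kcal/mol. The blind guess of 9.5 kcal/mol for the barrier lay 1.3 kcal/mol too high. And the balance of the whole step? We write down a -37.3 kcal/mol reaction energy, from start to end of the path. The path began from a single starting conformer. The potential approximates ωB97M-V/def2-TZVPD.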